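The nitrone `[CH2:7]=[N+:5]([O-:2])CC(=O)OC` has its reacting atoms around one nitrogen. N5 bears a formal positive charge and is joined to O2, which bears a formal negative charge, and by a double bond to the methylene end C7. N5 also carries an arm that ends in the ester group, while C7 holds only hydrogens. Its partner `[CH2:1]=[CH:9]CC#N` has a double bond between C9 and C1. C9 bears the cyanomethyl group, and C1 is a bare terminal carbon. With labels, the two molecules are `COC(=O)C[N+:5](=[CH2:7])[O-:2]` and `N#CC[CH:9]=[CH2:1]`.

The ends C7 and O2 must attach to the two ends of the double bond, and a five-membered ring closes. There are two ways to pair them. In one pairing, C7-C1 forms and O2-C9 forms, as in `COC(=O)C[N+:5](=[CH2:7])[O-:2].N#CC[CH:9]=[CH2:1]>>COC(=O)C[N:5]1[CH2:7][CH2:1][C@H:9](CC#N)[O:2]1`, and the substituted carbon ends up at oxygen. In the other pairing, C7-C9 forms and O2-C1 forms, as in `COC(=O)C[N+:5](=[CH2:7])[O-:2].N#CC[CH:9]=[CH2:1]>>COC(=O)C[N:5]1[CH2:7][C@@H:9](CC#N)[CH2:1][O:2]1`, and the substituted carbon ends up at carbon. On all four paths C7-N5 drops to a single bond and C1-C9 drops to a single bond. Each pairing goes by an exo and an endo path, and these two make the same bonds. The oxygen pairing leads to `COC(=O)CN1CC[C@H](CC#N)O1` on the exo path and to `COC(=O)CN1CC[C@@H](CC#N)O1` on the endo path, and the carbon pairing leads to `COC(=O)CN1C[C@@H](CC#N)CO1` on both. The products drawn for the oxygen pairing are mirror images, but the hand shown is arbitrary, since each path in either pairing gives both enantiomers.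

The forecaster reasoned that the cyanomethyl group would offer no conjugation to the double bond. The forecaster expected that C7 would form the more advanced bond and would seek out the bare terminal carbon C1. Pairing O2 with C9 was thought to place the lagging carbon-oxygen bond at the better-stabilized center. The forecaster judged that both effects would put the oxygen pairing below the carbon pairing. The forecaster argued that nothing on the cyanomethyl group would reward an endo approach and that the ester arm on N5 would repel that group there. The forecaster expected that exo would lie below endo in each pairing, with a gap smaller than the one between the pairings. The forecaster thought that the exo substituted carbon at oxygen path would have the lowest barrier and the endo substituted carbon at carbon path the highest.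

The level is ωB97M-V/def2-TZVP//B3LYP-D3(BJ)/def2-SVP in the gas phase and the energies are given in electronic energy, unless something else is named; a barrier is counted from the separated molecules. The blind forecast that the barriers would rise in the order the exo substituted carbon at oxygen path, the endo substituted carbon at oxygen path, the exo substituted carbon at carbon path and the endo substituted carbon at carbon path holds as far as the calculation tells them apart: in rising order of the barrier in electronic energy above the separated molecules at ωB97M-V/def2-TZVP//B3LYP-D3(BJ)/def2-SVP in the gas phase: the exo substituted carbon at oxygen path, 7.3 kcal/mol; the endo substituted carbon at oxygen path, 9.0 kcal/mol; the endo substituted carbon at carbon path, 10.5 kcal/mol, and the exo substituted carbon at carbon path, 11.5 kcal/mol, about the same.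

Within the oxygen pairing, the exo substituted carbon at oxygen path is favoured over the endo substituted carbon at oxygen path, of the paths computed, and the barrier in electronic energy above the separated molecules at ωB97M-V/def2-TZVP//B3LYP-D3(BJ)/def2-SVP in the gas phase of the exo substituted carbon at oxygen path lies 1.7 kcal/mol below that of the endo substituted carbon at oxygen path. Across the pairings, the barrier in electronic energy above the separated molecules at ωB97M-V/def2-TZVP//B3LYP-D3(BJ)/def2-SVP in the gas phase of the exo substituted carbon at oxygen path lies 3.2 kcal/mol below that of the endo substituted carbon at carbon path. For the two exo paths, the barrier in electronic energy above the separated molecules at ωB97M-V/def2-TZVP//B3LYP-D3(BJ)/def2-SVP in the gas phase of the exo substituted carbon at carbon path lies 4.2 kcal/mol above that of the exo substituted carbon at oxygen path. The whole series spans a range of 4.2 kcal/mol between the lowest and the highest value of the barrier in electronic energy above the separated molecules at ωB97M-V/def2-TZVP//B3LYP-D3(BJ)/def2-SVP in the gas phase in the series.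

At each of the four saddle points the reacting atoms form a ring of five atoms, and the two forming bonds are the ones to follow. The bond orders are of Wiberg's kind, in the IAO basis, at B3LYP-D3(BJ)/def2-SVP. C7-C1 stands at 40% of its change in bond order at the transition state of the exo substituted carbon at oxygen path, while O2-C9 stands at 33% of its change in bond order. That saddle point has a synchronicity of 0.91 at the transition state of the exo substituted carbon at oxygen path, and the transition state of the exo substituted carbon at oxygen path is early. On the endo path of the same pairing, C7-C1 stands at 43% of its change in bond order at the transition state of the endo substituted carbon at oxygen path, while O2-C9 stands at 35% of its change in bond order. Its saddle point has a synchronicity of 0.89 at the transition state of the endo substituted carbon at oxygen path, and the transition state of the endo substituted carbon at oxygen path is early.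

In the carbon pairing the partners of C7 and O2 are exchanged. C7-C9 stands at 40% of its change in bond order at the transition state of the exo substituted carbon at carbon path, and O2-C1 stands at 38% of its change in bond order. Here C7-C9 and O2-C1 are about equally far along at the transition state of the exo substituted carbon at carbon path, and the transition state of the exo substituted carbon at carbon path is early. This saddle point has a synchronicity of 0.97 at the transition state of the exo substituted carbon at carbon path. On the endo path of this pairing, C7-C9 stands at 44% of its change in bond order at the transition state of the endo substituted carbon at carbon path, and O2-C1 stands at 39% of its change in bond order. The remaining saddle point has a synchronicity of 0.94 at the transition state of the endo substituted carbon at carbon path, and the transition state of the endo substituted carbon at carbon path is central.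

The rings themselves can now be set against the separated molecules. In rising order of the reaction energy in electronic energy between the separate, relaxed molecules of the two sides at ωB97M-V/def2-TZVP//B3LYP-D3(BJ)/def2-SVP in the gas phase: the endo substituted carbon at oxygen path, -39.9 kcal/mol; the exo substituted carbon at oxygen path, -38.8 kcal/mol; the endo substituted carbon at carbon path, -37.0 kcal/mol, and the exo substituted carbon at carbon path, -36.6 kcal/mol, about the same. The gap between the mirror-image products of the oxygen pairing can only come from the conformers computed. Does the reaction energy go along with the barrier here?

Among the four paths, in four of the five pairs that differ in both, the lower barrier in electronic energy above the separated molecules at ωB97M-V/def2-TZVP//B3LYP-D3(BJ)/def2-SVP in the gas phase goes with the lower reaction energy between the separate, relaxed molecules of the two sides, in the other one with the higher.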